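Student: What has to change for these two molecules to become one, and what does the change cost?

Tutor: Here is the step as drawn, `C[C:7]1=[N+:5]([O-:3])CCC1.C/[CH:4]=[CH:9]\C(F)(F)F>>C[C@@:7]12CCC[N:5]1[O:3][C@H:9](C(F)(F)F)[C@@H:4]2C`, and we begin with the bonds that have to be made and broken. Two bonds form, C7-C4 and O3-C9. On the left, C7 is the ring carbon that carries a methyl group and a double bond to N5. N5 carries a positive formal charge, and O3, bonded to it, carries a negative one. That ring holds five atoms: C7, N5 and three methylene carbons. The second molecule has its double bond between C4, which carries a methyl group, and C9, which carries the trifluoromethyl group.

On the right, C7-N5 drops to a single bond and C4-C9 drops to a single bond. N5-O3 is drawn single on both sides, and the formal charges on N5 and O3 are gone. A new ring of five atoms runs through C7, N5, O3, C9 and C4, and it shares C7-N5 with the old ring.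

The step drawn here, read from left to right, is a 1,3-dipolar cycloaddition of a nitrone to an alkene. Along the path the bonds change in one stage.

The calculated transition state is the endo one, with the methyl group on the alkene as the reference group, and the reacting atoms form a ring of five atoms in it.

To follow the path we need a common footing for energies and bonds. What follows is electronic energy at B3LYP-D3(BJ)/def2-SVP in the gas phase, with each barrier counted from the complex of the two partners, wherever nothing else is named. Bond orders are Wiberg bond orders in the IAO basis and charges are IAO charges.

Look at the pairs C7 with C4 and O3 with C9: at 2% of the stretch of the path in which the bonds change, the electronic energy at B3LYP-D3(BJ)/def2-SVP in the gas phase is 5.8 kcal/mol above the complex of the two partners, with C7-C4 at 2.76 Å (bond order 0.05), O3-C9 at 2.54 Å (0.06).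

Where does the transition state lie? 57% of the stretch of the path in which the bonds change lies before the transition state.

How high is the climb to it? The calculated answer is a barrier of 18.6 kcal/mol in electronic energy above the complex of the two partners at B3LYP-D3(BJ)/def2-SVP in the gas phase. Beside it stands a barrier of 21.9 kcal/mol in electronic energy above the complex of the two partners at ωB97M-V/def2-TZVP//B3LYP-D3(BJ)/def2-SVP in the gas phase.

How far have the bond changes come at that saddle point? Judged by how far the bond changes have come at the transition state, 45% on average (under 40% early, over 60% late), the transition state is central; the per cent of the stretch says where it lies on the way, which is another measure.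

Now return to C7 and C4, and to O3 and C9, on the other side of the saddle point: at 75% of the stretch of the path in which the bonds change, the electronic energy at B3LYP-D3(BJ)/def2-SVP in the gas phase is 13.6 kcal/mol above the complex of the two partners, with C7-C4 at 1.89 Å (bond order 0.71), O3-C9 at 1.84 Å (0.62).

At 75% of that stretch the path is not yet at its end: the energy there lies 25.1 kcal/mol above the minimum at the product end of the path. Over the step as a whole, the calculation gives a reaction energy of -11.5 kcal/mol in electronic energy between the minima at the two ends of the path at B3LYP-D3(BJ)/def2-SVP in the gas phase.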